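`C[C:6](c1ccccc1)=[N+:3]=[N-:9].FC(F)(F)[C:7]#[CH:5]>>C[C@@:6]1(c2ccccc2)[N:3]=[N:9][CH:5]=[C:7]1C(F)(F)F`

`COC(=O)[C:6](C)=[N+:3]=[N-:9].FC(F)(F)[C:7]#[CH:5]>>COC(=O)[C@:6]1(C)[N:3]=[N:9][CH:5]=[C:7]1C(F)(F)F`

Taken from left to right as drawn, each of the two reactions is a 1,3-dipolar cycloaddition of a diazo compound to an alkyne.

One group is swapped and that is all: the phenyl member carries a phenyl ring on C6, and the methoxycarbonyl member carries a methyl ester, the methoxycarbonyl group, in that spot. On the left-hand side of each reaction stand two separate molecules. One is the diazo compound: C6 bears a methyl group and the changed group and is double-bonded to N3, and N3 is double-bonded to N9, with a formal plus charge on N3 and a formal minus charge on N9. The other is the alkyne, with a triple bond C7-C5; C7 bears a trifluoromethyl group and C5 a hydrogen. On the right-hand side of each reaction stands one molecule, built around a five-membered ring that runs C6, N3, N9, C5, C7 and back to C6. Two new bonds close that ring: C6-C7 forms, and N9-C5 forms. No atom pair drawn bonded on the left comes apart. C6-N3 drops to a single bond, C7-C5 drops to a double bond, and the formal charges on N3 and N9 are gone. The changed group sits directly on C6, an atom whose bonds change: on the left C6 is the diazo carbon, on the right a ring carbon with four single bonds. The atom attached to C6 is a ring carbon in the phenyl member and the carbonyl carbon in the methoxycarbonyl member.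

The same structures, those optimised at B3LYP-D3(BJ)/def2-SVP, are used at both levels; for both members the reaction energy is taken between the separate, relaxed molecules of the two sides, right-hand side less left-hand side; gas phase and electronic energy are common to the four reaction energies; which member has the lower, that is the more negative, reaction energy is said only for differences above 1.0 kcal/mol.

At B3LYP/def2-SVP the reaction energy of the phenyl member is -46.0 kcal/mol and that of the methoxycarbonyl member -44.2 kcal/mol; the two differ by 1.8 kcal/mol, with the phenyl member the lower.

The phenyl member's reaction energy at B3LYP-D3(BJ)/def2-SVP amounts to -54.6 kcal/mol, the methoxycarbonyl member's to -52.1 kcal/mol: the phenyl member is lower in reaction energy by 2.5 kcal/mol.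

The methoxycarbonyl member's reaction energy less the phenyl member's equals the energy of an exchange on paper, in which the methoxycarbonyl member's reaction runs forwards and the phenyl member's backwards.

Putting B3LYP-D3(BJ)/def2-SVP in place of B3LYP/def2-SVP shifts the phenyl member's reaction energy by -8.6 kcal/mol and the methoxycarbonyl member's by -7.9 kcal/mol; with its sign, the difference is +1.8 kcal/mol before and +2.5 kcal/mol after the change, 0.7 kcal/mol apart.

For this class the count runs over 566 pairs, which draw on 491 reactions: the median shift of a reaction energy is 6.8 kcal/mol in size, the median change of a difference 0.8 kcal/mol; eight in ten differences change by 1.6 kcal/mol or less; 415 pairs can be ranked at B3LYP/def2-SVP, and at B3LYP-D3(BJ)/def2-SVP the ranking is unchanged in 372, reversed in 7 and lost, as too close, in 36; this pair is one of the pairs counted for the class.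

Looking ahead to the next pair of this class, estimate the difference at B3LYP-D3(BJ)/def2-SVP by the one at B3LYP/def2-SVP; eight times out of ten the two lie within 1.6 kcal/mol; of the 415 ranked pairs the ranking survives in 372; a difference changes by 0.8 kcal/mol in the median, a reaction energy on its own shifts by 6.8 kcal/mol: at least twice as much; what is measured is the change of level, not the error of either level.

For this pair the rule is off by 0.7 kcal/mol, a miss within the 1.6 kcal/mol that covers eight pairs in ten; at B3LYP/def2-SVP as at B3LYP-D3(BJ)/def2-SVP, the lower reaction energy belongs to the phenyl member.

How often such an estimate holds was counted on some computed cases of the class; for further cases it may hold less often.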